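In `C[C:2](/[CH:6]=[C:3](/c1cc(F)cc(F)c1)[CH:4]=[CH2:1])=[C:5]=O>>C[C:2]1=[CH:6][C:3](c2cc(F)cc(F)c2)=[CH:4][CH2:1][C:5]1=O` the bond to be made is C5-C1, and no bond is there to be broken outright.

As drawn, from left to right, this step is a six-electron ring closure of a dienylketene to a cyclohexa-2,4-dienone.

The reactant is one open chain of six reacting carbons with an oxygen at one end. C5 is the central ketene carbon: it carries the oxygen by a double bond and is joined to C2 by a second double bond. C2 bears a methyl group and is joined by a single bond to C6, a carbon with one hydrogen. C6 is double-bonded to C3. C3 has no hydrogen: it bears the aryl group, a phenyl ring with a fluorine on each of its two meta positions, and it is joined by a single bond to C4. C4 has one hydrogen and is double-bonded to C1, the methylene end of the chain. Across the double bond C6-C3 the drawn geometry has C2 and C4 cis, with the aryl group trans to C2. So the ketene group and the vinyl group stand on the same side of that double bond.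

Now the changes. C5-C1 is the new bond, between the ketene carbon and the methylene end. C5-C2 drops to a single bond, C6-C3 drops to a single bond, and C4-C1 drops to a single bond. C2-C6 rises to a double bond, and C3-C4 rises to a double bond. The carbon-oxygen double bond on C5 stays as drawn, and no hydrogen changes its place.

The product is a six-membered carbon ring, closed by C5-C1: C5 is now a ketone carbon, C1 is a ring methylene bonded to it, and the ring bears the methyl group on C2 and the aryl group on C3.

B3LYP-D3(BJ)/def2-SVP for energies, geometries and harmonic frequencies alike, an ideal gas at 298.15 K and 1 atm; in this class one molecule passes through the saddle point, and barriers count from the minimum at the reactant end of the path.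

The Gibbs free energy of activation is the electronic barrier plus the changes in zero-point energy and thermal enthalpy, plus the entropy term, which is minus the temperature times the change in entropy.

This reaction's barrier: 6.4 kcal/mol in electronic energy, 7.1 kcal/mol in free energy; the correction is +0.7 kcal/mol.

One molecule keeps its translation and nearly all its rotation: the entropy term alone comes to +1.7 kcal/mol.

53 reactions of the class are counted: their median correction is +1.0 kcal/mol, and four of five run from +0.6 kcal/mol to +1.2 kcal/mol; here it lies inside that range.

Adding 1.0 kcal/mol to the electronic barrier of each of these reactions gave the one in free energy to within 0.4 kcal/mol in at least four cases in five: the margin to keep.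

Here: 7.4 kcal/mol by the sum, 7.1 kcal/mol by the calculation: 0.3 kcal/mol apart, inside the margin.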